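`C[C:9]1=[N:5][O:3][C:8](O)([CH2:1]C)C1`

Two bonds carry this step: C1-C9 forms and C8-C1 breaks. The methylene carbon C1 belongs to the ethyl group, and in `C[C:9]1=[N:5][O:3][C:8](O)([CH2:1]C)C1` it stands on C8, the ring carbon that also bears the hydroxyl group and the ring oxygen O3. In `C[C@@:9]1([CH2:1]C)C[C-:8](O)[O+:3]=[N:5]1` the ethyl group stands on C9 beside the methyl group.

What else do the drawings show? C9 starts with a double bond to N5. The bond C9-N5 drops to a single bond, and in the product the double bond is drawn between N5 and O3. O3 then has a formal positive charge and C8 a formal negative one. The five-membered ring keeps its atoms throughout.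

How does C1 travel? At the saddle point the reacting atoms form a ring of four atoms. That saddle point and the minima on both sides of it were optimised at B3LYP-D3(BJ)/def2-SVP in the gas phase.

How high is the climb at the level of the geometries? Here energies are given in electronic energy at B3LYP-D3(BJ)/def2-SVP in the gas phase, unless something else is named, and a barrier is counted from the minimum at the reactant end of the path. The calculation gives a barrier of 78.9 kcal/mol in electronic energy above the minimum at the reactant end of the path at B3LYP-D3(BJ)/def2-SVP in the gas phase. For the ends of the path it gives a reaction energy of 50.8 kcal/mol in electronic energy between the minima at the two ends of the path at B3LYP-D3(BJ)/def2-SVP in the gas phase.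

What does the same functional give once its dispersion term is left away? The calculation gives a barrier of 80.6 kcal/mol in electronic energy above the minimum at the reactant end of the path at B3LYP/def2-SVP//B3LYP-D3(BJ)/def2-SVP in the gas phase. Measured against the starting level, going from B3LYP-D3(BJ)/def2-SVP to B3LYP/def2-SVP//B3LYP-D3(BJ)/def2-SVP, in electronic energy in the gas phase, raises the barrier, counted from the minimum at the reactant end of the path, by 1.8 kcal/mol. The ends of the path are separated by a reaction energy of 52.4 kcal/mol in electronic energy between the minima at the two ends of the path at B3LYP/def2-SVP//B3LYP-D3(BJ)/def2-SVP in the gas phase.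

What does the next functional give, which comes with another basis set? The calculation gives a barrier of 84.4 kcal/mol in electronic energy above the minimum at the reactant end of the path at M06-2X/def2-TZVP//B3LYP-D3(BJ)/def2-SVP in the gas phase. As a shift, going from B3LYP-D3(BJ)/def2-SVP to M06-2X/def2-TZVP//B3LYP-D3(BJ)/def2-SVP, in electronic energy in the gas phase, raises the barrier, counted from the minimum at the reactant end of the path, by 5.6 kcal/mol. Beside this stands a reaction energy of 54.1 kcal/mol in electronic energy between the minima at the two ends of the path at M06-2X/def2-TZVP//B3LYP-D3(BJ)/def2-SVP in the gas phase.

What does the remaining functional give on the same structures? The calculation gives a barrier of 83.7 kcal/mol in electronic energy above the minimum at the reactant end of the path at ωB97M-V/def2-TZVP//B3LYP-D3(BJ)/def2-SVP in the gas phase. For the two ends it gives a reaction energy of 53.7 kcal/mol in electronic energy between the minima at the two ends of the path at ωB97M-V/def2-TZVP//B3LYP-D3(BJ)/def2-SVP in the gas phase. As for the shift, going from B3LYP-D3(BJ)/def2-SVP to ωB97M-V/def2-TZVP//B3LYP-D3(BJ)/def2-SVP, in electronic energy in the gas phase, raises the barrier, counted from the minimum at the reactant end of the path, by 4.8 kcal/mol.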